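`COc1ccc(/[N:3]=[CH:6]/[O:5][C:9](C)=O)cc1>>COc1ccc([N:3]([CH:6]=[O:5])[C:9](C)=O)cc1`

`CC(C)/[N:3]=[CH:6]/[O:5][C:9](C)=O>>CC(C)[N:3]([C:9](C)=O)[CH:6]=[O:5]`

The two reactions shown share their class: either one, taken from left to right as drawn, is a Mumm rearrangement.

The 4-methoxyphenyl member and the isopropyl member share the same four labelled reacting atoms, N3, C6, O5 and C9, with a hydrogen on C6 and a methyl group and a carbonyl oxygen on C9. On the left-hand side of each reaction, N3 is doubly bonded to C6, C6 is singly bonded to O5, and O5 is bonded to C9. On the right-hand side of each, N3 has three single bonds: to C6, to C9 and to the varied group. C6 and O5 make up a formyl group, and C9 belongs to an acetyl group on N3. The new bond is N3-C9, and the bond lost is O5-C9. In the same reaction, C6-O5 rises to a double bond and C6-N3 drops to a single bond. The changed group stands on N3, an atom whose bonds change, on both sides. In the 4-methoxyphenyl member it is a benzene ring joined to N3 through one ring carbon, and its methoxy group stands on the opposite ring carbon, further off. In the isopropyl member it is a carbon bearing two methyl groups and a hydrogen, joined directly to N3.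

What is compared throughout is the electronic reaction energy in the gas phase; two reaction energies within 1.0 kcal/mol of each other are too close to call; otherwise the more negative one is named as the lower; either member's reaction energy is a difference between the reactant and the product, each at its lowest located minimum: right-hand side less left-hand side; reactants and products keep the structures optimised at B3LYP-D3(BJ)/def2-SVP, at whichever level their energy is computed. Taken at M06-2X/def2-TZVP, the reaction energy is -15.9 kcal/mol in the 4-methoxyphenyl member's case and -13.2 kcal/mol in the isopropyl member's: a difference of 2.7 kcal/mol, and the 4-methoxyphenyl member lies lower. For the reaction energy at ωB97M-V/def2-TZVP the calculation returns -17.4 kcal/mol for the 4-methoxyphenyl member and -13.5 kcal/mol for the isopropyl member: a difference of 3.9 kcal/mol, and the 4-methoxyphenyl member lies lower. Subtracting the 4-methoxyphenyl member's reaction energy from the isopropyl member's gives the energy of a formal exchange: the isopropyl member's reaction forwards, the 4-methoxyphenyl member's backwards. The 4-methoxyphenyl member's reaction energy shifts by -1.5 kcal/mol between M06-2X/def2-TZVP and ωB97M-V/def2-TZVP; the isopropyl member's shifts by -0.3 kcal/mol; that takes the difference from +2.7 kcal/mol to +3.9 kcal/mol: a change of 1.2 kcal/mol. The count for this class covers 136 pairs built from 109 reactions: the median sizes are 0.3 kcal/mol for the shift of a reaction energy and 0.2 kcal/mol for the change of a difference; in eight pairs out of ten the change stays at 1.0 kcal/mol or less; ranking is possible at M06-2X/def2-TZVP for 103 pairs: at ωB97M-V/def2-TZVP the ranking comes out the same in 102, opposite in none, too close to call in 1; this pair was itself counted. If a further pair from the class is to be judged, no correction is applied: the difference at M06-2X/def2-TZVP is taken over at ωB97M-V/def2-TZVP, and eight times out of ten that misses by 1.0 kcal/mol or less; the ranking is kept in 102 of 103 ranked pairs; for a single reaction energy the median shift is 0.3 kcal/mol, above the difference's 0.2 kcal/mol yet under two times that; the accuracy of either level is not what these counts test. The rule, applied to this pair, misses by 1.2 kcal/mol, outside the 1.0 kcal/mol allowed; at M06-2X/def2-TZVP as at ωB97M-V/def2-TZVP, the lower reaction energy belongs to the 4-methoxyphenyl member.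

How often such an estimate holds was counted on some computed cases of the class; for further cases it may hold less often.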